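The ring of atoms in which the bonds change has six members at the saddle point, and it closes between the two molecules of this reaction: `C[C:8](C)=[CH2:2].[H]/N=N/[CH2:1][CH3:6]>>[H]/N=N/[CH:1]=[CH2:6].C[CH:8](C)[CH3:2]`. In this step, as in every member of its class, two carbon-hydrogen bonds form, two carbon-hydrogen bonds break, a carbon-carbon single bond becomes a double bond and a carbon-carbon double bond becomes a single bond; the members are steps that start from two molecules, all from a public data set and recomputed here. The class takes in which changing bonds share an atom and leaves out all else in a structure; in size the members go up to 10 non-hydrogen atoms.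

One molecule, `[CH2:2]=[C:8](C)C`, is an alkene: C8 carries two methyl groups and is double-bonded to C2, a methylene end. The other, `[H]/N=N/[CH2:1][CH3:6]`, has an ethyl group on a nitrogen-nitrogen double bond, and the second nitrogen carries a single hydrogen. In the ethyl group, C1 is the carbon on nitrogen, with H1 and one further hydrogen; C6 is the methyl carbon, with H6 and two further hydrogens. H1 passes from C1 to C8: H1-C1 breaks and C8-H1 forms. H6 passes from C6 to C2: H6-C6 breaks and C2-H6 forms. C1-C6 rises to a double bond, and C8-C2 drops to a single bond. The new double bond puts a vinyl group on nitrogen in `[H]/N=N/[CH:1]=[CH2:6]`, where C1 now bears one hydrogen and C6 two. In `C[CH:8](C)[CH3:2]`, C8 bears the former H1 and three methyl groups, C2 being one of them with H6 as its third hydrogen.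

In this class two molecules meet at the saddle point; level, geometries and harmonic frequencies: B3LYP-D3(BJ)/def2-SVP, gas phase; both barriers count from the separated molecules. To the electronic barrier is added the change in zero-point energy, the energy that a molecule's vibrations keep even at absolute zero. -3.1 kcal/mol: that is the correction of this step, whose barrier is 40.3 kcal/mol in electronic energy and 37.2 kcal/mol with zero-point energy. 74 of this class's steps give a median correction of -3.3 kcal/mol; their middle four fifths span -4.0 kcal/mol to -2.7 kcal/mol; the step told here lies inside that range. With only the electronic barrier of a further step in hand: take off 3.3 kcal/mol, keep 0.7 kcal/mol as margin; at least four of five counted steps lay inside. Tried on this step: 40.3 kcal/mol with 3.3 kcal/mol taken off comes to 37.0 kcal/mol; the calculation gives 37.2 kcal/mol: 0.2 kcal/mol off, inside the margin. B3LYP-D3(BJ)/def2-SVP puts this step's electronic barrier too low: on the same geometries ωB97M-V/def2-TZVP gives 51.1 kcal/mol.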